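The forecaster could see the structures, the bonds that change, the level and the medium. It could see no number from the calculation. I start where it started, with the drawing: `Br[C:2](CCC/[CH:9]=[CH:4]/[CH:7]=[CH2:1])=[CH2:8]>>Br[C@@:2]12CCC[C@H:9]1[CH:4]=[CH:7][CH2:1][CH2:8]2`. The step drawn here, read from left to right, is an intramolecular Diels-Alder reaction.

I read the labels one at a time. C1, C7, C4 and C9 make up the diene chain, with C1 as its methylene end. C2 and C8 make up the alkene, and C2 carries the bromine. Three methylene groups tie C2 to C9. Two bonds form, C1-C8 and C9-C2. C7-C4 rises to a double bond. C1-C7, C4-C9 and C8-C2 each drop to a single bond. The product has a six-membered ring fused to a five-membered ring.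

Next I follow the forecaster. The forecaster expected the two new bonds to differ in length. It reasoned that the short tether would hold the substituted carbons C9 and C2 apart. It expected the unsubstituted ends C1 and C8 to come closer. The forecaster thought the bromine would be a weak influence on the alkene, so it judged that the reaction would be a neutral thermal one. It concluded that the transition state would sit near the middle of the path. The barrier would be a balance. The forecaster reasoned that the tether would lower it somewhat, and it thought the short linker and the trans ring fusion would raise it. It also expected a cost for bringing the extended chain into position. The forecaster concluded with one figure for that barrier.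

Now I turn to the calculation. What sort of point is the saddle? It has a single imaginary frequency of 502i cm-1, and the path has a single stage. How is that motion shared? C1-C8 makes up 56% of the stretching of the two forming bonds in the imaginary mode, and C9-C2 makes up 44% of the stretching of the two forming bonds in the imaginary mode.

Then the distances, one at a time. The saddle point has a C1-C8 distance of 2.20 Å at the transition state. The forecast of 2.12 Å for C1-C8 turned out 0.08 Å too short, which counts as a hit. I move to the bond at the tether. The optimised structure has a C9-C2 distance of 2.27 Å. The forecast of 2.52 Å for C9-C2 turned out 0.25 Å too long. For scale, I look at a C1-C8 distance of 1.54 Å at the product end of the path and a C9-C2 distance of 1.53 Å.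

Energy is my next question, and I fix the convention before any height. The setting, unless another is named: electronic energy, ωB97M-V/def2-TZVP//B3LYP-D3(BJ)/def2-SVP, the gas phase, with a barrier measured from the reactant at its lowest located minimum. The whole step comes with a reaction energy that comes to -36.5 kcal/mol in electronic energy between the reactant and the product, each at its lowest located minimum at ωB97M-V/def2-TZVP//B3LYP-D3(BJ)/def2-SVP in the gas phase. Now the climb. On the geometries optimised at B3LYP-D3(BJ)/def2-SVP, the saddle point's and those of the minima on both sides, the barrier in electronic energy above the reactant at its lowest located minimum in the gas phase comes to 23.4 kcal/mol at B3LYP-D3(BJ)/def2-SVP, 25.2 kcal/mol at M06-2X/6-31G(d), 21.0 kcal/mol at PBE0-D3(BJ)/def2-SVP, 27.5 kcal/mol at ωB97X-D/def2-SVP and 28.1 kcal/mol at ωB97M-V/def2-TZVP. The blind forecast of 28.0 kcal/mol for the barrier in electronic energy above the reactant at its lowest located minimum at ωB97M-V/def2-TZVP//B3LYP-D3(BJ)/def2-SVP in the gas phase turned out 0.1 kcal/mol too low, which counts as a hit.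

One question remains: how far along is the saddle point? By bond order is meant the Wiberg bond order in the IAO basis, by charge the IAO charge, at B3LYP-D3(BJ)/def2-SVP. The new bonds show C1-C8 with a bond order of 0.41 at the transition state and C9-C2 with a bond order of 0.32. The diene chain shows C7-C4 with a bond order of 1.38, C1-C7 with a bond order of 1.49 and C4-C9 with a bond order of 1.49. The alkene unit shows C8-C2 with a bond order of 1.50. The two forming bonds have made 36% of their change in bond order on average. The blind forecast that the transition state would be central does not hold: the transition state is early.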